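The bonds to be made in `FC(F)(F)[C:9]#[N+:2][S-:7].C1C[C:5](=[O:3])C1>>FC(F)(F)[C:9]1=[N:2][S:7][O:3][C:5]12CCC2` are two: C9-C5 and S7-O3. No link between two atoms is cut. C5-O3, the carbonyl bond, drops to a single bond. C9-N2 is drawn triple on the left and double on the right.

What else can be read off the drawing? N2 carries a formal positive charge and S7 a formal negative one, and both charges are gone on the right. The trifluoromethyl group stays on C9. The ketone's ring has four members, the new ring has five, and the two rings share one carbon.

The step drawn here, read from left to right, is a 1,3-dipolar cycloaddition of a nitrile sulfide to a carbonyl group. This way round is computed here as a rival to the other one; whether partners of these two kinds take it in an experiment is not said here.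

How high is the saddle point between these two sides? An answer needs a convention. For this step, unless something else is named, an energy here is an electronic energy at ωB97M-V/def2-TZVP on geometries from B3LYP-D3(BJ)/def2-SVP in the gas phase, and a barrier is counted from the separated molecules. The calculation finds a barrier of 16.7 kcal/mol in electronic energy above the separated molecules at ωB97M-V/def2-TZVP//B3LYP-D3(BJ)/def2-SVP in the gas phase.

Does that number stay the same when the saddle point keeps its geometry and the energy is taken from other functionals? Side by side, on the geometries optimised at B3LYP-D3(BJ)/def2-SVP, the saddle point's and those of the minima on both sides, the barrier in electronic energy above the separated molecules in the gas phase comes to 12.1 kcal/mol at B3LYP-D3(BJ)/def2-SVP, 12.1 kcal/mol at B3LYP-D3(BJ)/6-31G(d), 14.6 kcal/mol at PBE0-D3(BJ)/def2-TZVP, 19.5 kcal/mol at ωB97X-D/def2-TZVP and 16.7 kcal/mol at ωB97M-V/def2-TZVP.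

What does each change amount to, measured from the level that supplied the geometries? Begin with the pair of levels that share a functional. Going from B3LYP-D3(BJ)/def2-SVP to B3LYP-D3(BJ)/6-31G(d)//B3LYP-D3(BJ)/def2-SVP, in electronic energy in the gas phase, moves the barrier, counted from the separated molecules, by 0.0 kcal/mol, which counts as about the same. The next comparison swaps the functional and the basis set alike. Going from B3LYP-D3(BJ)/def2-SVP to PBE0-D3(BJ)/def2-TZVP//B3LYP-D3(BJ)/def2-SVP, in electronic energy in the gas phase, raises the barrier, counted from the separated molecules, by 2.5 kcal/mol. The last one swaps both again. Going from B3LYP-D3(BJ)/def2-SVP to ωB97X-D/def2-TZVP//B3LYP-D3(BJ)/def2-SVP, in electronic energy in the gas phase, raises the barrier, counted from the separated molecules, by 7.4 kcal/mol.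

That leaves the other end of the path: where does the step lead, once the new ring is closed?

The step has a -29.6 kcal/mol reaction energy in electronic energy between the minima at the two ends of the path at ωB97M-V/def2-TZVP//B3LYP-D3(BJ)/def2-SVP in the gas phase.

The same path shows a -16.4 kcal/mol reaction energy in electronic energy between the minima at the two ends of the path at B3LYP-D3(BJ)/def2-SVP in the gas phase.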